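What sits on the reacting atoms in `c1(c[nH]cn1)[C:6](=[CH2:7])c1c2ccccc2ccc1.C[CH:5]C>>c1ccc2c([C:6](c3c[nH]cn3)[CH2:7][CH:5](C)C)cccc2c1`? C6 carries a naphthyl ring and an imidazole ring, C7 carries two hydrogens, and C5 of the isopropyl radical carries two methyl groups. As drawn, the step is an addition of a carbon radical to the unsubstituted end of a vinyl arene. What has to change? One bond forms: C7-C5 forms, and C7-C6 becomes a single bond. In the product the unpaired electron sits on C6.

What can be argued from the structures alone? The forecaster reasoned that both rings should stabilise the unpaired electron on C6. It reasoned that the naphthyl group would twist out of the alkene plane and offer only part of its conjugation at the transition state. The forecaster expected the imidazole ring to stay nearly coplanar and supply much of the early delocalization. The forecaster argued that attraction between the radical and the large aromatic surface would be partly lost at the saddle point and raise the apparent barrier. It reasoned that a clearly exothermic step should have an early transition state; it expected the forming bond to remain long.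

None of that is a measurement of anything, so what does the saddle point look like? The computed structure has a C7-C5 length of 2.34 Å at the transition state and a C7-C6 distance of 1.36 Å at the saddle. The guess of 2.31 Å for C7-C5 proved 0.03 Å too short. A distance needs a reference, so what do the neighbouring structures show? The reactant side has C7-C6 of length 1.33 Å at the reactant end of the path. On the product side the computation yields C7-C5 measuring 1.54 Å at the path's end and a C7-C6 distance of 1.50 Å at the path's product end.

How high is the climb, then, and what exactly is being counted? Gas-phase electronic energy is meant, counted from the two partners' complex. The source of both geometries and energies is OrbMol v2, a neural network potential. The computation returns a 4.7 kcal/mol barrier. The blind guess of 6.5 kcal/mol for the barrier came out 1.8 kcal/mol too high. One question remains: where does the step finish? Against that climb stands a reaction energy of -32.2 kcal/mol from start to end of the path. The barrier is counted from a single arrangement and conformer of the partners, and a lower one is not ruled out. The potential approximates ωB97M-V/def2-TZVPD.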